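Read from the structures, the reaction `C=C[N:8]=[N+:4]=[N-:7].COC(=O)[C:5]#[C:1]C(F)(F)F>>C=C[n:8]1[n:4][n:7][c:1](C(F)(F)F)[c:5]1C(=O)OC` has a vinyl group on N8, the azide nitrogen that carries the carbon chain, a methyl ester group on C5 and a trifluoromethyl group on C1, the two carbons of the alkyne. The step drawn here, read from left to right, is a 1,3-dipolar cycloaddition of an azide to an alkyne. The azide `C=C[N:8]=[N+:4]=[N-:7]` is a chain of three nitrogens: N8 is bonded to a vinyl carbon, N4 stands in the middle with a formal positive charge, and N7 is the terminal nitrogen with a formal negative charge and no substituent. The alkyne `COC(=O)[C:5]#[C:1]C(F)(F)F` has a triple bond, C5-C1, between two carbons that carry no hydrogen: C5 is bonded to the carbonyl carbon of the ester group and C1 to the carbon of the trifluoromethyl group, so the two ends of the triple bond differ. Two bonds form, each between an end of the azide chain and an alkyne carbon. N8-C5 joins the vinyl-bearing nitrogen to the ester-bearing carbon, and N7-C1 joins the terminal nitrogen to the carbon with the trifluoromethyl group. No bond breaks. The product `C=C[n:8]1[n:4][n:7][c:1](C(F)(F)F)[c:5]1C(=O)OC` contains a new five-membered triazole ring of N8, N4, N7, C1 and C5, in which N8 keeps the vinyl group, C5 the ester group and C1 the trifluoromethyl group. C5-C1, drawn triple in the alkyne, and N4-N7, drawn double in the azide, are now ring bonds, and the drawn product carries no formal charge. Electronic energies in the gas phase, barriers from the separated molecules; both levels on geometries from B3LYP-D3(BJ)/def2-SVP. Between B3LYP-D3(BJ)/def2-SVP and B3LYP-D3(BJ)/def2-TZVP this step's barrier moves by +4.7 kcal/mol: from 9.3 kcal/mol to 14.0 kcal/mol. Over 125 steps of the class, computed alike, that change has a median of +3.6 kcal/mol; its middle eight tenths run from +3.0 kcal/mol to +4.8 kcal/mol: this step lies inside that span. The barrier at B3LYP-D3(BJ)/def2-SVP with the class's median added came within 1.2 kcal/mol of the barrier at B3LYP-D3(BJ)/def2-TZVP in eight of ten or more of these steps: allow for as much on a next step of the class. On this step itself 9.3 kcal/mol with the median added gives 12.9 kcal/mol, 1.1 kcal/mol from the 14.0 kcal/mol at B3LYP-D3(BJ)/def2-TZVP: within that allowance.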